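Which bonds change when this ring gives up its nitrogen, and what stands on each side of the arrow?

Look first at the groups in the step as drawn, `COC(=O)[C:5]1=[C:6](c2cccc(Cl)c2)[CH2:8][N:7]=[N:3][CH2:9]1>>COC(=O)[C:5]([C:6](c1cccc(Cl)c1)=[CH2:8])=[CH2:9].[N:7]#[N:3]`: C5 carries a methyl ester group, joined through its carbonyl carbon, and C6 carries a chlorophenyl group, with the chlorine meta to the point of attachment. As drawn, from left to right, this step is a retro-Diels-Alder loss of dinitrogen from a 3,6-dihydropyridazine to a diene.

The left side is one molecule, with a six-membered ring of four carbons and two nitrogens. C5 and C6 are joined by a carbon-carbon double bond, and N7 and N3 by a nitrogen-nitrogen double bond. C8 and C9 are methylene carbons with no substituent: C8 links C6 to N7, and C9 links C5 to N3.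

The right side holds two separate molecules. One is dinitrogen, `[N:7]#[N:3]`, made of N7 and N3. The other is the open-chain diene `[CH2:9]=[C:5]([C:6](=[CH2:8])c1cccc(Cl)c1)C(=O)OC`, with C8 and C9 as its two methylene ends.

Two bonds break, C8-N7 and C9-N3, and the ring is open. No new pair of atoms becomes bonded. Bond orders change as well. C8-C6 rises to a double bond, and C5-C9 rises to a double bond. C6-C5 drops to a single bond. N3-N7 rises to a triple bond.

Both levels are run on one set of geometries, from B3LYP-D3(BJ)/def2-SVP; the comparison is of electronic energies in the gas phase; by reaction energy is meant the difference between the separate, relaxed molecules of the two sides. This step's reaction energy is -36.2 kcal/mol at M06-2X/def2-TZVP and -35.6 kcal/mol at ωB97M-V/def2-TZVP: the reaction energy shifts by +0.6 kcal/mol. Within the class, over 345 counted steps, the shift has its median at +1.1 kcal/mol; +0.6 kcal/mol to +1.8 kcal/mol holds eight of ten; among those counted, this step lies at the lower end of that span. For a further step in this class, add 1.1 kcal/mol to the value at M06-2X/def2-TZVP, and the result estimates that step's reaction energy at ωB97M-V/def2-TZVP; 0.7 kcal/mol is the margin, as far as that span reaches from the median; the margin tells how well the one level can stand in for the other in this class, not how accurate either is. For this step the rule yields -36.2 kcal/mol plus 1.1 kcal/mol, that is -35.1 kcal/mol; the value computed at ωB97M-V/def2-TZVP is -35.6 kcal/mol; the two values lie 0.5 kcal/mol apart, inside the margin.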